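Look at what is drawn on the board: `COC[N:5]=[N+:1]=[N-:4].C[C:7]#[C:2]c1ccco1>>COC[n:5]1[n:1][n:4][c:2](-c2ccco2)[c:7]1C`. What sits on the reacting atoms? The alkyne `C[C:7]#[C:2]c1ccco1` carries a methyl group on C7 and a furan ring on C2. The azide `COC[N:5]=[N+:1]=[N-:4]` carries a methoxymethyl group on N5, and the azide of the second reaction, `CC[N:5]=[N+:1]=[N-:4]`, carries an ethyl group on that same atom. Two bonds form, N5-C7 and N4-C2, and the product `COC[n:5]1[n:1][n:4][c:2](-c2ccco2)[c:7]1C` has a new ring of five atoms. The one change therefore sits on N5, an atom that gains a bond.

What would you expect from these structures alone? The forecaster reasoned that the oxygen of the methoxymethyl group would draw electron density away and lower the orbital energies of the azide. It judged the alkyne to be fairly electron-rich, and it reasoned that the filled orbital of the alkyne would mainly interact with the empty orbital of the azide. It thought that a lowered empty orbital would ease the cycloaddition. The forecaster reasoned that one methylene carbon would relay the effect, and it guessed a size for the gap between the two barriers. The forecaster expected the methoxymethyl member to have the lower barrier.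

Here the level is ωB97M-V/def2-TZVP//B3LYP-D3(BJ)/def2-SVP in the gas phase, energies are told in electronic energy and a barrier is measured from the separated molecules, save where something else is named. The blind forecast that the methoxymethyl member would have the lower barrier holds: the barrier in electronic energy above the separated molecules at ωB97M-V/def2-TZVP//B3LYP-D3(BJ)/def2-SVP in the gas phase for the methoxymethyl member, 19.1 kcal/mol, is lower than that for the ethyl member, 21.0 kcal/mol. On the size of the gap, the blind forecast of 1.2 kcal/mol for the gap by which the methoxymethyl member would lie below the other, both barriers taken in electronic energy above the separated molecules at ωB97M-V/def2-TZVP//B3LYP-D3(BJ)/def2-SVP in the gas phase, came out 0.7 kcal/mol too small, which counts as a hit. Going from one member to the other, the barrier in electronic energy above the separated molecules at ωB97M-V/def2-TZVP//B3LYP-D3(BJ)/def2-SVP in the gas phase of the ethyl member lies 1.9 kcal/mol above that of the methoxymethyl member.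

What do you see at the two transition states? Start with N5-C7, the new bond at the atom that carries the changed group. N5-C7 at the transition state of the methoxymethyl member, 2.21 Å, is longer than that bond at the transition state of the ethyl member, 2.17 Å. And how does each compare with its partner bond? N5-C7 at the transition state of the methoxymethyl member, 2.21 Å, and N4-C2, 2.21 Å, are about the same, and N4-C2 at the transition state of the ethyl member, 2.24 Å, is longer than N5-C7, 2.17 Å.

Now turn to the bond orders: bond orders are Wiberg bond orders in the IAO basis, at B3LYP-D3(BJ)/def2-SVP. How far has each bond come? At the transition state of the methoxymethyl member, N4-C2 and N5-C7 are about equally far along, and at the transition state of the ethyl member, N5-C7 and N4-C2 are about equally far along. The two members are about the same in the N4-C2 distance, the share of its change in bond order that N5-C7 has made and the share of its change in bond order that N4-C2 has made, all at the transition state. And where on the path do these saddle points stand? The transition state is early in both members.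

Where does the step end? The reaction energy in electronic energy between the separate, relaxed molecules of the two sides at ωB97M-V/def2-TZVP//B3LYP-D3(BJ)/def2-SVP in the gas phase for the methoxymethyl member, -75.3 kcal/mol, and that for the ethyl member, -75.7 kcal/mol, are about the same. Finally, put the two members side by side again: the barrier in electronic energy above the separated molecules at B3LYP-D3(BJ)/def2-SVP in the gas phase for the methoxymethyl member, 13.6 kcal/mol, is lower than that for the ethyl member, 15.9 kcal/mol.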